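What sits on the reacting atoms in `C/[N:7]=[C:9](C(F)F)/[CH:8]=[CH:4]\[O:6][Si:3](C)(C)C>>C[N:7](/[C:9](C(F)F)=[CH:8]\[CH:4]=[O:6])[Si:3](C)(C)C`? Si3 carries three methyl groups and is bonded to O6. N7 carries a methyl group and a double bond to C9, and C9 also bears the difluoromethyl group. Between O6 and C9 stand C4 and C8, joined by a double bond.

The step drawn here, read from left to right, is a 1,5-shift of a silyl group from oxygen to nitrogen.

Which bonds change in the drawing? The N7-Si3 bond forms and the O6-Si3 bond breaks. Along the chain, N7-C9 drops to a single bond, C9-C8 rises to a double bond, C8-C4 drops to a single bond, and C4-O6 rises to a double bond.

Which way should the energy go, judged from the structures alone? The forecaster expected the product to pay for a silicon-oxygen bond stronger than the new silicon-nitrogen bond. It reasoned that the new carbonyl would repay this loss. It thought that conjugation from nitrogen through to the aldehyde would add to the gain. The forecaster judged that the difluoromethyl group and the silicon on nitrogen would dampen that conjugation. It concluded that the shift would run downhill.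

And what should the climb cost? The forecaster pictured a cyclic transition state with a hypervalent silicon between oxygen and nitrogen. It reasoned that the conjugated backbone would keep the two heteroatoms close. It expected partial bonding to nitrogen to make up for partial loss of the bond to oxygen, and it expected the geometry at silicon to have to distort.

How high is the barrier? Barriers are counted from the reactant at its lowest located minimum; unless something else is named they are given in electronic energy, in the gas phase, at ωB97M-V/def2-TZVP//B3LYP-D3(BJ)/def2-SVP. The calculation finds a barrier of 11.2 kcal/mol in electronic energy above the reactant at its lowest located minimum at ωB97M-V/def2-TZVP//B3LYP-D3(BJ)/def2-SVP in the gas phase. Concerning the climb, the blind forecast of 26.0 kcal/mol for the barrier in electronic energy above the reactant at its lowest located minimum at ωB97M-V/def2-TZVP//B3LYP-D3(BJ)/def2-SVP in the gas phase came out 14.8 kcal/mol too high.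

Does that number depend on the method? Keeping the structures of the saddle point and of the minima on both sides as B3LYP-D3(BJ)/def2-SVP gave them, the barrier in electronic energy above the reactant at its lowest located minimum in the gas phase is 10.3 kcal/mol at B3LYP-D3(BJ)/def2-SVP, 12.2 kcal/mol at B3LYP-D3(BJ)/def2-TZVP, 11.5 kcal/mol at M06-2X/6-311+G(d,p) and 11.2 kcal/mol at ωB97M-V/def2-TZVP. Two of these can be set against the method that supplied the geometries. Going from B3LYP-D3(BJ)/def2-SVP to B3LYP-D3(BJ)/def2-TZVP//B3LYP-D3(BJ)/def2-SVP, in electronic energy in the gas phase, raises the barrier, counted from the reactant at its lowest located minimum, by 1.9 kcal/mol. Going from B3LYP-D3(BJ)/def2-SVP to M06-2X/6-311+G(d,p)//B3LYP-D3(BJ)/def2-SVP, in electronic energy in the gas phase, raises the barrier, counted from the reactant at its lowest located minimum, by 1.2 kcal/mol.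

What does a continuum medium do to the climb? Going from the gas phase to a conductor-like polarizable continuum model of acetonitrile at B3LYP-D3(BJ)/def2-SVP, in electronic energy, moves the barrier, counted from the reactant at its lowest located minimum, by 0.1 kcal/mol, which counts as about the same. Going from the gas phase to the SMD (solvation model based on density) continuum model of acetonitrile at B3LYP-D3(BJ)/def2-SVP, in electronic energy, moves the barrier, counted from the reactant at its lowest located minimum, by 0.5 kcal/mol, which counts as about the same. Going from the gas phase to a conductor-like polarizable continuum model of toluene at B3LYP-D3(BJ)/def2-SVP, in electronic energy, moves the barrier, counted from the reactant at its lowest located minimum, by 0.1 kcal/mol, which counts as about the same. Going from the gas phase to the SMD (solvation model based on density) continuum model of toluene at B3LYP-D3(BJ)/def2-SVP, in electronic energy, moves the barrier, counted from the reactant at its lowest located minimum, by 0.5 kcal/mol, which counts as about the same.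

Where does the step lead? The step has a 1.7 kcal/mol reaction energy in electronic energy between the minima at the two ends of the path at ωB97M-V/def2-TZVP//B3LYP-D3(BJ)/def2-SVP in the gas phase. The path shows a -0.1 kcal/mol reaction energy in electronic energy between the minima at the two ends of the path at B3LYP-D3(BJ)/def2-SVP in the gas phase. The two sides have a 3.1 kcal/mol reaction energy in electronic energy between the separate, relaxed molecules of the two sides at ωB97M-V/def2-TZVP//B3LYP-D3(BJ)/def2-SVP in the gas phase. The blind forecast of -4.0 kcal/mol for the reaction energy in electronic energy between the separate, relaxed molecules of the two sides at ωB97M-V/def2-TZVP//B3LYP-D3(BJ)/def2-SVP in the gas phase came out 7.1 kcal/mol too low.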